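The question is how high the barrier of this step stands and how far that number differs from level to level. The drawing, `CS(=O)(=O)[N:3]=[N+:8]=[N-:9].C/[CH:6]=[CH:7]\CC#N>>CS(=O)(=O)[N:3]1[N:8]=[N:9][C@H:6](C)[C@@H:7]1CC#N`, puts a methanesulfonyl group on N3, one end of the azide chain, with N8 in the middle and N9 at the other end. Each alkene carbon holds one hydrogen: C6 bears a methyl group and C7 bears a cyanomethyl group. As drawn, from left to right, this step is a 1,3-dipolar cycloaddition of an azide to an alkene. Two bonds form, N3-C7 and N9-C6, and they close a five-membered ring of N3, N8, N9, C6 and C7 in the product. N3-N8 drops to a single bond, and C7-C6 drops to a single bond. At the saddle point the reacting atoms form a ring of five atoms.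

The saddle point and the minima on both sides were optimised at B3LYP-D3(BJ)/def2-SVP, and every other level here is a single point on those geometries. How high is the barrier at the level of the geometries? What does each of the other levels give for that barrier and for the reaction energy, and how large is each shift?

Here the level is B3LYP-D3(BJ)/def2-SVP in the gas phase, energies are told in electronic energy and a barrier is measured from the separated molecules, save where something else is named. The calculation finds an 8.9 kcal/mol barrier in electronic energy above the separated molecules at B3LYP-D3(BJ)/def2-SVP in the gas phase. For the whole step, it has a reaction energy that comes to -30.7 kcal/mol in electronic energy between the separate, relaxed molecules of the two sides at B3LYP-D3(BJ)/def2-SVP in the gas phase.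

The first change to look at is the functional alone, with the basis set kept. The step then carries a 14.3 kcal/mol barrier in electronic energy above the separated molecules at ωB97X-D/def2-SVP//B3LYP-D3(BJ)/def2-SVP in the gas phase. Its two sides stand apart by a reaction energy that comes to -37.0 kcal/mol in electronic energy between the separate, relaxed molecules of the two sides at ωB97X-D/def2-SVP//B3LYP-D3(BJ)/def2-SVP in the gas phase. Against the level of the geometries, going from B3LYP-D3(BJ)/def2-SVP to ωB97X-D/def2-SVP//B3LYP-D3(BJ)/def2-SVP, in electronic energy in the gas phase, raises the barrier, counted from the separated molecules, by 5.4 kcal/mol.

Now the basis set alone changes, with the functional of the previous level kept. Here the step has a 19.8 kcal/mol barrier in electronic energy above the separated molecules at ωB97X-D/def2-TZVP//B3LYP-D3(BJ)/def2-SVP in the gas phase. From one side to the other there is a reaction energy that comes to -28.5 kcal/mol in electronic energy between the separate, relaxed molecules of the two sides at ωB97X-D/def2-TZVP//B3LYP-D3(BJ)/def2-SVP in the gas phase. Going from B3LYP-D3(BJ)/def2-SVP to ωB97X-D/def2-TZVP//B3LYP-D3(BJ)/def2-SVP, in electronic energy in the gas phase, raises the barrier, counted from the separated molecules, by 10.9 kcal/mol.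

One further functional remains, on the same basis set as that last level. The calculation arrives at a 20.0 kcal/mol barrier in electronic energy above the separated molecules at M06-2X/def2-TZVP//B3LYP-D3(BJ)/def2-SVP in the gas phase. The step as a whole comes out with a reaction energy that comes to -28.5 kcal/mol in electronic energy between the separate, relaxed molecules of the two sides at M06-2X/def2-TZVP//B3LYP-D3(BJ)/def2-SVP in the gas phase. Going from B3LYP-D3(BJ)/def2-SVP to M06-2X/def2-TZVP//B3LYP-D3(BJ)/def2-SVP, in electronic energy in the gas phase, raises the barrier, counted from the separated molecules, by 11.1 kcal/mol.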